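`[CH2:6]=[CH2:7].CC(N)(O)[CH:8](O)[OH:4]`

Start with what sits on the carbon that matters. C8 carries a hydrogen, H8, and two hydroxyl groups, one of them O4-H4. Its fourth bond goes to a carbon that bears a methyl group, an amino group and a hydroxyl group. The other partner is plain ethylene, with only hydrogens on C6 and C7. The reaction as drawn is `[CH2:6]=[CH2:7].CC(N)(O)[CH:8](O)[OH:4]>>[CH3:6][CH3:7].CC(N)(O)[C:8](O)=[O:4]`.

Read across the arrow, H8 leaves C8 for C7, and H4 leaves O4 for C6. Two bonds form, C7-H8 and C6-H4. Two bonds break, C8-H8 and O4-H4. The C8-O4 bond gains double-bond character and C7-C6 drops to a single bond. The methyl group, the amino group and both remaining hydroxyl groups stay where they are drawn. Ethylene ends as ethane, `CC`, and C8 ends as the carbon of a carboxylic acid group in `CC(N)(O)C(=O)O`. The reacting atoms make a ring of six atoms at the transition state.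

What should a chemist looking at this drawing predict? The forecaster pictured a single cyclic hand-over of both hydrogens. It expected the two transfers to stay coupled in one stage, with no intermediate on the way. Ethylene should have no preference at either end, so any imbalance would have to come from the C8 side. The forecaster argued that H4 would be mobile and that its transfer to C6 would run ahead of the transfer of H8. It reasoned that moving H4 early would build positive character on C7, and that this would then pull H8 off C8. The forecaster reasoned that the reverse order would put negative charge on an alkene carbon with nothing to stabilize it.

For the height of the pass, two arguments would pull against each other. The forecaster reasoned that ethylene would bring no polarization to help and that H8 would have to travel a long way. It thought that the driving force and the two oxygens on C8 would pull the barrier down and keep the transition state from being late. The forecaster judged the transition state to be central and guessed a figure for the barrier.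

Now to the calculation. Energies are given in electronic energy at B3LYP-D3(BJ)/def2-SVP in the gas phase, unless something else is named, and a barrier is counted from the complex of the two partners. Bond orders are Wiberg bond orders in the IAO basis and charges are IAO charges.

The four bonds to hydrogen are what to watch, so begin with them at a point near the start of the stretch.

At 2% of the stretch of the path in which the bonds change the electronic energy at B3LYP-D3(BJ)/def2-SVP in the gas phase is 12.5 kcal/mol above the complex of the two partners, with C7-H8 at 1.92 Å (bond order 0.05), C6-H4 at 1.98 Å (0.05), C8-H8 at 1.10 Å (0.88), O4-H4 at 0.98 Å (0.80).

Where does the transition state lie? The transition state lies at 57% of the stretch of the path in which the bonds change. The same four bonds are worth a look at that spot.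

At 57% of the stretch of the path in which the bonds change the electronic energy at B3LYP-D3(BJ)/def2-SVP in the gas phase is 32.3 kcal/mol above the complex of the two partners, with C7-H8 at 1.45 Å (bond order 0.37), C6-H4 at 1.38 Å (0.43), C8-H8 at 1.25 Å (0.57), O4-H4 at 1.22 Å (0.45). O4-H4 and C6-H4 are about equally far along at the transition state. As for its place between the two ends, the blind forecast that the transition state would be central holds: judged by how far the bond changes have come, the transition state is central.

How high is that pass? The calculation gives a barrier in electronic energy above the complex of the two partners at B3LYP-D3(BJ)/def2-SVP in the gas phase that comes to 32.3 kcal/mol. Beside it stands a barrier in electronic energy above the complex of the two partners at ωB97M-V/def2-TZVP//B3LYP-D3(BJ)/def2-SVP in the gas phase that comes to 38.6 kcal/mol. On the size of the climb, the blind forecast of 35.0 kcal/mol for the barrier in electronic energy above the complex of the two partners at B3LYP-D3(BJ)/def2-SVP in the gas phase came out 2.7 kcal/mol too high.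

Next, how do the four changes line up along the stretch? For the two new bonds on ethylene, C6-H4 is half changed at 59% of the stretch of the path in which the bonds change, and C7-H8 is half changed at 62% of that stretch. For the two bonds on the other partner, O4-H4 is half changed at 58% of that stretch, and C8-H8 is half changed at 62% of that stretch. Turning to the sequence on the ethylene side, the blind forecast that C6-H4 would change before C7-H8 along the path does not hold: along the path C6-H4 and C7-H8 change together. The forecast that the path would run in one stage holds: along the path the bonds change in one stage.

Past the top, the same four bonds are again the ones to read.

At 75% of the stretch of the path in which the bonds change the electronic energy at B3LYP-D3(BJ)/def2-SVP in the gas phase is 11.5 kcal/mol above the complex of the two partners, with C7-H8 at 1.14 Å (bond order 0.79), C6-H4 at 1.10 Å (0.81), C8-H8 at 1.58 Å (0.16), O4-H4 at 1.54 Å (0.12). Even so, at 75% of that stretch the path is not yet at its end: the energy there lies 40.3 kcal/mol above the minimum at the product end of the path. The step as a whole comes to a reaction energy of -28.8 kcal/mol in electronic energy between the minima at the two ends of the path at B3LYP-D3(BJ)/def2-SVP in the gas phase.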